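Look first at what sits on the reacting atoms in `[BH3-:9][NH3+:8].C1COC(C[CH:7]=[O:5])O1>>[BH2:9][NH2:8].C1COC(C[CH2:7][OH:5])O1`. In the amine borane `[BH3-:9][NH3+:8]`, B9 carries three hydrogens, H9 among them, and is joined to N8, which also carries three hydrogens, H8 among them. Neither boron nor nitrogen carries a carbon group. The drawing puts a formal negative charge on B9 and a formal positive charge on N8. In the aldehyde `[O:5]=[CH:7]CC1OCCO1`, C7 carries O5 through a double bond, one hydrogen of its own and a methylene group. That methylene group links C7 to the acetal carbon of a dioxolane ring. The ring has five atoms, three carbons and two oxygens, and the acetal carbon holds both oxygens and one hydrogen. From C7 to that acetal carbon there is one atom in between, the methylene carbon.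

The step drawn here, read from left to right, is a transfer of two hydrogens from an amine borane to a carbonyl group.

Two hydrogens have to move, one from each end of the amine borane. H8 starts on nitrogen, and H8-N8 breaks. H9 starts on boron, and B9-H9 breaks. The hydrogen from nitrogen ends on oxygen, where the new bond H8-O5 forms. The hydrogen from boron ends on carbon, where the new bond H9-C7 forms. C7-O5 drops to a single bond. That makes two bonds that form and two that break, all in the same step, and six named atoms carry the change: B9, N8, H8, H9, C7 and O5.

The right side of the arrow shows where each atom ends up. In `[BH2:9][NH2:8]`, boron and nitrogen are still joined, each with two hydrogens, and the formal charges are gone. In the alcohol `[OH:5][CH2:7]CC1OCCO1`, C7 now holds two hydrogens, the former H9 being one of them, and O5 holds the former H8. The methylene group and the dioxolane ring stand as drawn on both sides of the arrow, and no bond of the ring is among those that change.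

How far a bond has come means the share that it has made of its change in Wiberg bond order between the path's two ends; energies are electronic, at B3LYP-D3(BJ)/def2-SVP, in the gas phase, counted from the complex of the two partners.

11.4 kcal/mol up to the saddle point, -16.5 kcal/mol from end to end of the path.

At the saddle point H8-O5 measures 1.38 Å (bond order 0.28), H9-C7 measures 1.36 Å (bond order 0.45), H8-N8 measures 1.14 Å (bond order 0.61) and B9-H9 measures 1.38 Å (bond order 0.49).

At the saddle point the four forming and breaking bonds have come 41% of their way on the mean; its class, 97 steps computed alike, has a median of 38%, with eight of ten from 35% to 41%: this step lies at the upper edge of that span, within a point of its end.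

Up to a reaction energy of -15.3 kcal/mol, their median, these steps make up the more downhill half, with saddle points at a median of 38%; the other half at 39%: within a point of each other: in this class the two halves do not part; this step is of the more downhill half.

From class to class: of the 87 classes computed alike, the third whose median reaction energies are the most downhill (-107.9 kcal/mol to -31.5 kcal/mol) has its classes' saddle points at a median of 27%, the middle third 39%, the third at the uphill end (-9.5 kcal/mol to +39.7 kcal/mol) 51%; this step's class, at -15.3 kcal/mol, is of the middle third; for related steps textbooks know this direction, the more downhill the earlier the saddle point, as the Hammond postulate.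

Eight of ten or more of the steps of this step's class keep within 3 points of its median; allow for as much on a next step of the class.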